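The bonds to make and break come straight off the board: `COC(=O)C[N+:3](=[CH2:7])[C-:8](C#N)[C:9](C)=[O:2]>>COC(=O)C[N:3]1[CH2:7][O:2][C:9](C)=[C:8]1C#N`. The drawing has one new bond, C7-O2, which joins the methylene end C7 to the carbonyl oxygen O2. N3-C7 drops to a single bond, C9-O2 drops to a single bond, and C8-C9 rises to a double bond. The product carries a five-membered ring. The step drawn here, read from left to right, is a ring closure of an acyl azomethine ylide to a 4-oxazoline.

Let us look at the neighbours of the reacting atoms. N3 bears the formal plus charge and a methylene linked to the ester group. C8 bears the formal minus charge and the cyano group, and C9 bears a methyl group.

That leaves us with some open questions. How long is C7-O2 at the transition state? How far has each bond moved by then? Does charge shift between the two atoms that join? And how high is the climb, and where does the step end?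

We take the geometry now. The calculation places C7-O2 at 2.10 Å at the transition state, and next to it C7-O2 at 1.45 Å at the product end of the path. The bond orders are of Wiberg's kind, in the IAO basis and the charges are IAO charges, at B3LYP-D3(BJ)/def2-SVP. The new link stands at a bond order of 0.34 for C7-O2 at the transition state, and C7-O2 has covered 29% of the way to its product bond order. For the bonds around it, the optimised structure has a bond order of 1.46 for N3-C7, a bond order of 1.48 for C9-O2 and a bond order of 1.32 for C8-C9.

Now we turn to the charges on the joining atoms. We start from C7 with a charge of -0.19 e at the reactant end of the path and O2 with a charge of -0.47 e. We then arrive at C7 with a charge of -0.03 e at the transition state and O2 with a charge of -0.45 e.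

Where does this structure lie between the two ends? This is an early transition state, and the path has a single stage.

We come to the energies last, and the level is ωB97M-V/def2-TZVP//B3LYP-D3(BJ)/def2-SVP in the gas phase, the energies are given in electronic energy and a barrier is counted from the reactant at its lowest located minimum, unless something else is named. The climb comes out as a 7.2 kcal/mol barrier above the reactant at its lowest located minimum, in electronic energy at ωB97M-V/def2-TZVP//B3LYP-D3(BJ)/def2-SVP in the gas phase. The step ends with a -12.0 kcal/mol reaction energy between the reactant and the product, each at its lowest located minimum, in electronic energy at ωB97M-V/def2-TZVP//B3LYP-D3(BJ)/def2-SVP in the gas phase.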